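Reading across `C[N+:1](C)([C@H:6](CC#N)[CH3:9])[O-:4]>>N#CC[CH:6]=[CH2:9].C[N:1](C)[OH:4]`, the bonds to make and break are these: H9-O4 forms, H9-C9 breaks and C6-N1 breaks, while C9-C6 rises to a double bond.

The step drawn here, read from left to right, is a Cope elimination.

The starting material is one neutral molecule, an amine oxide. N1 carries a formal positive charge and O4 a formal negative charge, and the two atoms are directly bonded. Besides O4, N1 bears two methyl groups and C6. O4 is bonded to N1 alone and holds no hydrogen. C6 is a stereocentre: it holds one hydrogen, the methyl carbon C9, a cyanomethyl group and N1. C9 is a plain methyl group, and H9 is one of its three hydrogens. C6 has two carbon neighbours that hold hydrogens, C9 and the methylene of the cyanomethyl group; the step as drawn takes H9 from C9. The reacting atoms make one chain in the reactant: H9 on C9, C9 on C6, C6 on N1, N1 on O4. The cyanomethyl group and the two methyl groups on N1 have no bond on the list of changes.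

Two molecules come out of the step. One is `[CH2:9]=[CH:6]CC#N`, with a new double bond between C6 and C9: C6 keeps its hydrogen and its cyanomethyl group, and C9 is now a terminal methylene. The other is `C[N:1](C)[OH:4]`, in which N1 is a neutral amine nitrogen and O4 bears the former H9. Neither product has a stereocentre.

Counted from the reactant at its lowest located minimum; in this class one molecule passes through the saddle point; all at B3LYP-D3(BJ)/def2-SVP in the gas phase, the geometries and harmonic frequencies too. Zero-point energy is what a molecule's vibrations keep at absolute zero; a barrier takes in its change from starting point to saddle point. 19.2 kcal/mol in electronic energy, 15.2 kcal/mol with zero-point energy: a correction of -4.0 kcal/mol. Over 63 counted reactions of the class: a median of -4.3 kcal/mol, -4.8 kcal/mol to -3.5 kcal/mol for four in five. Taking 4.3 kcal/mol off the electronic barrier of each of these reactions gave the one with zero-point energy to within 0.8 kcal/mol in at least four cases in five: the margin to keep. Here: 14.9 kcal/mol with the median correction, 15.2 kcal/mol by the calculation: 0.3 kcal/mol apart, inside the margin. On the same geometries the more reliable ωB97M-V/def2-TZVP gives this step an electronic barrier of 27.9 kcal/mol.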